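The forecaster had before it the drawn structures of two small molecules, the list of bonds that change, and the method by which the step was to be treated; it had no geometry, no energy and no bond order. What can be read from the drawings is quickly told. In the calculation's naming, partner A is `[H]/N=[C:1](\C)[OH:8]`, which bears C1 and O8, and partner B is `[H]/[N:9]=[CH:3]/C`, which bears C3 and N9. In partner A, C1 carries a methyl group, a doubly bonded nitrogen and the hydroxyl oxygen O8. In partner B, C3 carries a methyl group and a hydrogen and is doubly bonded to N9. In the product `[H]/N=[C:1](\C)[NH:9][CH:3](C)[OH:8]` the hydroxyl group sits on C3, and N9 links C3 to C1. Hence C1-N9 forms, O8-C3 forms and C1-O8 breaks, while C3-N9 drops to a single bond. The four reacting atoms close a ring of four atoms at the transition state.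

From this the forecaster reasoned toward a barrier. It thought that C1 should accept N9 readily, since the nitrogen on C1 could take up developing negative charge. It reasoned further that C3 would become a better landing place for oxygen once N9 had started to donate. Against these helps the forecaster pictured a hydroxide-like group moving across a four-membered arrangement, which it expected to suffer from poor overlap and from negative character on the oxygen midway. A costly step was therefore expected, counted from the complex of the two partners. For the geometry, the forecaster reasoned that the oxygen transfer would trail the making of the carbon-nitrogen bond, so that the new bond from oxygen should be somewhat longer than the old one at the saddle point. The forecaster judged bond making and bond breaking to be about equally advanced, and it concluded that the transition state would lie centrally on the path.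

The optimised saddle point has a single imaginary frequency of 714i cm-1, and the path has a single stage. The geometry comes next, bond by bond. For the bond that oxygen makes to partner B, the structure shows an O8-C3 distance of 1.81 Å at the transition state; the forecast of 2.00 Å for O8-C3 came out 0.19 Å too long. At the far end of the same bond's history stands an O8-C3 distance of 1.42 Å at the product end of the path. The bond that oxygen gives up begins with a C1-O8 distance of 1.35 Å at the reactant end of the path and reaches a C1-O8 distance of 1.62 Å at the transition state. The forecast of 1.90 Å for C1-O8 came out 0.28 Å too long. The third bond of the set shows a C1-N9 distance of 1.72 Å.

How far each bond has come is a matter of bond orders, and here bond orders are Wiberg bond orders in the IAO basis and charges are IAO charges, at B3LYP-D3(BJ)/def2-SVP. By that count C1-N9 has made 53% of its change in bond order at the transition state, O8-C3 has made 51% of its change in bond order and C1-O8 has made 40% of its change in bond order. The same analysis yields a synchronicity of 0.92 at the transition state, and on average the three forming and breaking bonds stand at 48% of their change in bond order at the transition state. On the location of the saddle point along the path, the blind forecast that the transition state would be central holds: this is a central transition state.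

There remains the energy, for which a convention is needed: the level is ωB97M-V/def2-TZVP//B3LYP-D3(BJ)/def2-SVP in the gas phase and the energies are given in electronic energy, unless something else is named; a barrier is counted from the complex of the two partners. The two minima that the path connects are separated by a reaction energy in electronic energy between the minima at the two ends of the path at ωB97M-V/def2-TZVP//B3LYP-D3(BJ)/def2-SVP in the gas phase that comes to -8.7 kcal/mol. A decomposition of the saddle point into its two fragments is available at the level of the geometry. It assigns an electronic distortion energy of partner A of 41.8 kcal/mol at B3LYP-D3(BJ)/def2-SVP in the gas phase. The other fragment has an electronic distortion energy of partner B of 11.6 kcal/mol at B3LYP-D3(BJ)/def2-SVP in the gas phase. Between them the analysis finds an electronic interaction energy of 1.9 kcal/mol between the two distorted partners at the transition state at B3LYP-D3(BJ)/def2-SVP in the gas phase. The corresponding height is a barrier of 55.2 kcal/mol in electronic energy above the separated molecules at B3LYP-D3(BJ)/def2-SVP in the gas phase. For the climb itself the calculation arrives at a barrier of 61.9 kcal/mol in electronic energy above the complex of the two partners at ωB97M-V/def2-TZVP//B3LYP-D3(BJ)/def2-SVP in the gas phase. As to that quantity, the blind forecast of 30.0 kcal/mol for the barrier in electronic energy above the complex of the two partners at ωB97M-V/def2-TZVP//B3LYP-D3(BJ)/def2-SVP in the gas phase came out 31.9 kcal/mol too low.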